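The bonds to be made in `CCC[C:3](=[C:10]=[O:5])[C:9](C)=[O:7].C[C:8]#[CH:4]>>CCC[c:3]1[c:10](=[O:5])[cH:4][c:8](C)[o:7][c:9]1C` are O7-C8 and C10-C4. The step drawn here, read from left to right, is a [4+2] cycloaddition of an alpha-oxoketene with an alkyne to a 4H-pyran-4-one. On the left stands `CCC[C:3](=[C:10]=[O:5])[C:9](C)=[O:7]`, in which C3 carries a propyl group, a double bond to C10 and a single bond to C9. C10 is the ketene carbon, with O5 double-bonded to it. C9 is the carbon of an acetyl group: it bears a methyl group and is double-bonded to O7. The second reactant, `[CH:4]#[C:8]C`, is propyne, a terminal alkyne with a methyl group on C8 and a hydrogen on C4. No bond is gone on the product side. The new bond O7-C8 joins the acetyl oxygen to the alkyne carbon that bears the methyl group, and the new bond C10-C4 joins the ketene carbon to the alkyne carbon that bears the hydrogen. C9-C3 rises to a double bond, O7-C9 and C3-C10 each drop to a single bond, and C8-C4 drops to a double bond. The product `CCC[c:3]1[c:9](C)[o:7][c:8](C)[cH:4][c:10]1=[O:5]` holds one six-membered ring. Its ring atoms are O7, C8, C4, C10, C3 and C9, in that order, with O5 a carbonyl oxygen on C10, the propyl group on C3, methyl groups on C8 and C9, and the hydrogen on C4. Reaction energies are differences between the separate, relaxed molecules of the two sides; only the level of the energy changes: the geometries are those of B3LYP-D3(BJ)/def2-SVP; all energies are electronic energies in the gas phase. This step's reaction energy reads -65.0 kcal/mol at B3LYP-D3(BJ)/def2-SVP and -59.6 kcal/mol at ωB97M-V/def2-TZVP; that is a shift of +5.4 kcal/mol. Among the 277 steps counted for this class, the median shift is +6.0 kcal/mol and eight of ten fall between +4.5 kcal/mol and +7.2 kcal/mol; among those counted, this step lies inside that span. For a further step in this class, add 6.0 kcal/mol to its reaction energy at B3LYP-D3(BJ)/def2-SVP to estimate the one at ωB97M-V/def2-TZVP, with a margin of 1.5 kcal/mol, as far as that span reaches from the median; the margin tells how well the one level can stand in for the other in this class, not how accurate either is. Applied to this step, the rule turns -65.0 kcal/mol into -59.0 kcal/mol (plus 6.0 kcal/mol), against -59.6 kcal/mol at ωB97M-V/def2-TZVP; the difference, 0.6 kcal/mol, is inside the margin.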